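`FC(F)C[C@@:9]1(F)[N:2]=[N:8]1`

Question: which bonds change in the step drawn here, and what does the calculation give for it? C9 of `FC(F)C[C:9]1(F)[N:2]=[N:8]1` carries a fluorine atom and a methylene group, and that methylene group leads to a carbon with two further fluorine atoms; C9 also closes a three-membered ring with N2 and N8. The reaction as drawn is `FC(F)C[C@@:9]1(F)[N:2]=[N:8]1>>FC(F)C[C:9]F.[N:2]#[N:8]`. As drawn, from left to right, this step is a loss of dinitrogen from a diazirine to a carbene. The left side is one molecule, the diazirine, with a stereo mark on C9 that arises only from the labels on the equivalent ring nitrogens. The right side is two molecules: the carbene `F[C:9]CC(F)F`, with C9 as its divalent carbon and no stereo mark there, and dinitrogen `[N:2]#[N:8]`, made of N2 and N8. C9-N2 and C9-N8 break, and the ring opens with them. No bond between two atoms is new on the product side. N2-N8 is drawn as a double bond in the ring and as a triple bond in dinitrogen. The class is one in which one molecule becomes two; each reaction energy is the difference between the separate, relaxed molecules of the two sides: what the product side has, less what the reactant side has; a single level serves throughout, B3LYP-D3(BJ)/def2-SVP in the gas phase, for geometries and harmonic frequencies too. The correction of this step is -4.3 kcal/mol: its reaction energy is 15.0 kcal/mol in electronic energy and 10.7 kcal/mol with zero-point energy. Every vibration keeps some energy even at absolute zero, its zero-point energy; one molecule ends as two, so some vibrations have turned into free motion, and the product side holds less zero-point energy. Whatever the class, over 8,144 computed steps in which one molecule becomes two, the largest with 24 non-hydrogen atoms, -3.8 kcal/mol is the median correction, and from -5.0 kcal/mol to -2.4 kcal/mol lie four in five; for any such step of a class not counted here: take 3.8 kcal/mol off its electronic reaction energy; margin 1.4 kcal/mol. -4.1 kcal/mol is the median correction of 107 counted steps of this one class; four in five of them lie from -4.4 kcal/mol to -3.2 kcal/mol; this step lies inside that range. For a further step of the class: take 4.1 kcal/mol off its electronic reaction energy to obtain the one with zero-point energy; margin 0.9 kcal/mol, that range's farthest reach from its median; such a margin covers the correction alone and says nothing of how accurate either reaction energy is. Worked on this step, the rule by the count of molecules gives 11.2 kcal/mol; computed: 10.7 kcal/mol; 0.5 kcal/mol apart, inside the count's margin of 1.4 kcal/mol. With the class known, 15.0 kcal/mol less 4.1 kcal/mol comes to 10.9 kcal/mol, which leaves 0.2 kcal/mol to the computed 10.7 kcal/mol, inside the class's margin of 0.9 kcal/mol; here the class's rule comes nearer. B3LYP-D3(BJ)/def2-SVP puts this step's electronic reaction energy too high: on the same geometries ωB97M-V/def2-TZVP gives +8.4 kcal/mol.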